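On seeing `[H]/[N:7]=[CH:1]\[CH2:2][CH:5](O)[OH:4]`, the forecaster thought of a cyclic hydrogen shift that cuts the chain in the same motion. The drawn structures show what has to happen. C5 carries two hydroxyl groups and is joined through the methylene carbon C2 to the imine carbon C1, which is doubly bonded to N7. In the products `[O:4]=[CH:5]O` and `[CH2:2]=[CH:1][NH2:7]`, the hydrogen H4 has moved from O4 to N7 and the chain is cut between C5 and C2. C5-O4 rises to a double bond, C2-C1 rises to a double bond, and C1-N7 drops to a single bond. The labelled reaction is `[H]/[N:7]=[CH:1]\[CH2:2][CH:5](O)[OH:4]>>O[CH:5]=[O:4].[NH2:7][CH:1]=[CH2:2]`. At the transition state the reacting atoms form a ring of six atoms.

The forecaster reasoned that such a transfer is costly because the carbon-carbon bond must be given up before the new carbonyl group pays anything back. It reasoned that the lone pair on the imine nitrogen would accept the hydrogen readily, and that this should reduce the cost. The second hydroxyl group on C5 was expected to support the emerging carbonyl group through its lone pairs. The barrier should therefore stay high, in the forecaster's view, though below that of an all-carbon analogue. For the geometry, the forecaster argued that the cleaving carbon-carbon bond would have to be clearly stretched for the electron shift to proceed. The hydrogen was expected to lie roughly midway between oxygen and nitrogen. With both breakings at a middling stage and some energy released, the forecaster concluded that the saddle point would lie in the middle of the path.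

The geometry comes before the energies. At the start the optimised structure has O4-H4 measuring 0.97 Å at the reactant end of the path and C5-C2 measuring 1.55 Å. The saddle point has a single imaginary frequency of 1365i cm-1, and in it the hydroxyl bond appears as O4-H4 measuring 1.19 Å at the transition state. For this distance, the forecast of 1.25 Å for O4-H4 came out 0.06 Å too long, which counts as a hit. The partner contact of the same hydrogen is N7-H4 measuring 1.33 Å. The chain bond is found as C5-C2 measuring 2.09 Å. The forecast of 2.05 Å for C5-C2 came out 0.04 Å too short, which counts as a hit.

How far each bond has come is a matter of bond orders, and here the bond orders are of Wiberg's kind, in the IAO basis and the charges are IAO charges, at B3LYP-D3(BJ)/def2-SVP. By this count N7-H4 has made 42% of its change in bond order at the transition state, and O4-H4 has made 45% of its change in bond order. For the carbon-carbon bond, C5-C2 has made 52% of its change in bond order. Across the set, on average the three forming and breaking bonds stand at 46% of their change in bond order, and the analysis assigns a synchronicity of 0.94 at the transition state. As to where the saddle point lies on the path, the blind forecast that the transition state would be central holds: the saddle point is central.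

The energies remain. By convention, the level is ωB97M-V/def2-TZVP//B3LYP-D3(BJ)/def2-SVP in the gas phase and the energies are given in electronic energy, unless something else is named; a barrier is counted from the minimum at the reactant end of the path. The two ends of the path are separated by a -6.5 kcal/mol reaction energy in electronic energy between the minima at the two ends of the path at ωB97M-V/def2-TZVP//B3LYP-D3(BJ)/def2-SVP in the gas phase. The height of the climb depends on the functional: the geometry level itself yields a 28.9 kcal/mol barrier in electronic energy above the minimum at the reactant end of the path at B3LYP-D3(BJ)/def2-SVP in the gas phase. A single-point evaluation returns a 35.4 kcal/mol barrier in electronic energy above the minimum at the reactant end of the path at M06-2X/def2-TZVP//B3LYP-D3(BJ)/def2-SVP in the gas phase. The reference treatment arrives at a 36.3 kcal/mol barrier in electronic energy above the minimum at the reactant end of the path at ωB97M-V/def2-TZVP//B3LYP-D3(BJ)/def2-SVP in the gas phase. On this quantity, the blind forecast of 37.0 kcal/mol for the barrier in electronic energy above the minimum at the reactant end of the path at ωB97M-V/def2-TZVP//B3LYP-D3(BJ)/def2-SVP in the gas phase came out 0.7 kcal/mol too high, which counts as a hit.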